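In `C/[C:6]([CH3:5])=[C:7](\C)[N-:1][N+:9]#[C:4]c1ccc(Br)cc1>>C[C:6](=[CH2:5])/[C:7](C)=[N:1]\[N:9]=[CH:4]\c1ccc(Br)cc1`, one bond has to form, H5-C4, and one has to break, H5-C5. The step drawn here, read from left to right, is a [1,6] shift of hydrogen from a methyl group, cis to the dipole on the far carbon of the vinyl group, to the nitrile carbon of an N-vinyl nitrile imine, giving an azine. This shift is one of two rival steps of this nitrile imine, and this calculation does not show it to beat the other, ring closure to a 4H-pyrazole.

What else has to change when H5 moves? The labels place H5 on C5, a methyl carbon attached to C6. C6 carries a second methyl group and is double-bonded to C7, which carries a methyl group and N1. N1 bears the formal minus charge, N9 the formal plus charge, and C4 carries the bromophenyl ring. Reading the two drawings side by side, C5-C6 rises to a double bond, C7-N1 rises to a double bond, and C6-C7 drops to a single bond. N9-C4 is drawn triple on the left and double on the right. The product is drawn with no formal charges.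

How does H5 stand at each end of its journey? The starting structure has an H5-C5 distance of 1.11 Å at the reactant end of the path, and the final structure has an H5-C4 distance of 1.10 Å at the product end of the path.

What does the saddle point between them look like? It has a single imaginary frequency of 1245i cm-1, and H5 stands between the two carbons with 1.41 Å for H5-C4 and 1.32 Å for H5-C5 at the transition state. How does the imaginary mode divide its motion between the two bonds? Of the stretching of the two forming and breaking bonds in the imaginary mode, H5-C4 makes up 52%.

For the electronic bookkeeping, by bond order is meant the Wiberg bond order in the IAO basis, by charge the IAO charge, at B3LYP-D3(BJ)/def2-SVP. How far has each of the two bonds come? H5-C4 has made 43% of its change in bond order at the transition state, and H5-C5 has made 45% of its change in bond order. Does one of them stand further on? At the transition state, H5-C5 and H5-C4 are about equally far along. Where does that put the structure between reactant and product? On average the two forming and breaking bonds stand at 44% of their change in bond order at the transition state, and this is a central transition state.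

What has happened meanwhile in the chain of atoms between C5 and C4? The carbon end of the chain has a C5-C6 bond order of 1.27 at the transition state and a C6-C7 bond order of 1.46. Around the nitrogens the saddle point has a C7-N1 bond order of 1.29, an N9-C4 bond order of 1.90 and an N1-N9 bond order of 1.39. In how many stages does all this happen? Along the path the bonds change in one stage.

What charge does H5 carry on its way over? The calculation assigns 0.13 e on H5 at the reactant end of the path and 0.12 e on H5 at the transition state.

How high is this transition state? For the energies, unless something else is named, barriers are counted from the reactant at its lowest located minimum and given in electronic energy, in the gas phase, at ωB97M-V/def2-TZVP//B3LYP-D3(BJ)/def2-SVP. The climb comes out as a barrier of 22.8 kcal/mol in electronic energy above the reactant at its lowest located minimum at ωB97M-V/def2-TZVP//B3LYP-D3(BJ)/def2-SVP in the gas phase.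

Where does the step end? The azine comes with a reaction energy of -30.1 kcal/mol in electronic energy between the reactant and the product, each at its lowest located minimum at ωB97M-V/def2-TZVP//B3LYP-D3(BJ)/def2-SVP in the gas phase.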